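`C/[N+:2]([CH2-:4])=[CH:7]\C#N.C[C:3](C=O)=[CH2:6]`

Look at the structures as drawn, and start with the groups. The first reactant, `[CH2-:4]/[N+:2](C)=[CH:7]/C#N`, has a cyano group on C7, a methyl group on N2 and a bare methylene end at C4. The second reactant has a methylene end at C6 and, on C3, a methyl group and a carbonyl group: `[CH2:6]=[C:3](C)C=O` for the formyl member, `C=C(C)C(C)=O` for the acetyl member.

What must happen? Two bonds form, C7-C3 and C4-C6, and C3-C6 and N2-C7 each drop to a single bond. And what has been changed? The group on C3 is what varies, a formyl group in one member and an acetyl group in the other. C3 takes up one of the new bonds, and the varied group sits directly on it. Inside that group the difference is a hydrogen against a methyl on the carbonyl carbon.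

What would you expect from these structures alone? The forecaster reasoned that an aldehyde carbonyl would be the stronger acceptor. It expected the extra methyl of the ketone to donate into the carbonyl and raise the empty orbital of the conjugated system. The forecaster argued that an acetyl methyl would also stand in the way of the new C7-C3 bond, while a formyl hydrogen would cost almost nothing. The forecaster expected the formyl member to have the lower barrier, and it guessed a definite size for the gap.

Unless something else is named, an energy here is an electronic energy at ωB97M-V/def2-TZVP on geometries from B3LYP-D3(BJ)/def2-SVP in the gas phase, and a barrier is counted from the separated molecules. The blind forecast that the formyl member would have the lower barrier does not hold: the barrier in electronic energy above the separated molecules at ωB97M-V/def2-TZVP//B3LYP-D3(BJ)/def2-SVP in the gas phase for the acetyl member, -3.3 kcal/mol, is lower than that for the formyl member, -1.2 kcal/mol. On the size of the gap, the blind forecast of 1.5 kcal/mol for the gap by which the formyl member would lie below the other, both barriers taken in electronic energy above the separated molecules at ωB97M-V/def2-TZVP//B3LYP-D3(BJ)/def2-SVP in the gas phase, came out 3.6 kcal/mol too large. From one member to the other, the barrier in electronic energy above the separated molecules at ωB97M-V/def2-TZVP//B3LYP-D3(BJ)/def2-SVP in the gas phase of the acetyl member lies 2.1 kcal/mol below that of the formyl member.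

Now you look inside each transition state. The varied group stands on C3. The bond to ask about is C7-C3, and then C4-C6, and you also want the charges on their four carbon ends. By bond order is meant the Wiberg bond order in the IAO basis, by charge the IAO charge, at B3LYP-D3(BJ)/def2-SVP. The two members are about the same in the share of its change in bond order that C7-C3 has made, the share of its change in bond order that C4-C6 has made, the charge on C7, the charge on C4, the charge on C3 and the charge on C6, all at the transition state. Where on the path does each member stand? The transition state is early in both members.

And where does the step end? Each product, `CN1CC[C@@](C)(C=O)[C@@H]1C#N` and `CC(=O)[C@]1(C)CCN(C)[C@H]1C#N`, is a five-membered ring. The reaction energy in electronic energy between the separate, relaxed molecules of the two sides at ωB97M-V/def2-TZVP//B3LYP-D3(BJ)/def2-SVP in the gas phase for the formyl member, -60.3 kcal/mol, is higher than that for the acetyl member, -62.4 kcal/mol.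

And the barriers from the geometry calculation itself? The barrier in electronic energy above the separated molecules at B3LYP-D3(BJ)/def2-SVP in the gas phase for the formyl member, -5.7 kcal/mol, is higher than that for the acetyl member, -7.9 kcal/mol.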